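Question: for the rearrangement `C[CH2:4][C:3](=O)/[C:1](N)=[CH:8]\N>>C[CH2:4][CH:8](N)[C:1](N)=[C:3]=O`, what would be forecast from the structures alone for the barrier, the two partial bonds and the position of the transition state, and what does the calculation give?

The forecaster could see the two drawn structures, the list of bonds that change, the level and the medium; it could see no number of the calculation. The reactant is `C[CH2:4][C:3](=O)/[C:1](N)=[CH:8]\N` and the product is `C[CH2:4][CH:8](N)[C:1](N)=[C:3]=O`. Read off the drawings, the methylene carbon C4 of the ethyl group is bonded to the carbonyl carbon C3 in the reactant and to C8 in the product. C4-C3 breaks and C4-C8 forms. C1-C8, drawn double in the reactant, drops to a single bond, and C3-C1, drawn single in the reactant, rises to a double bond. The reacting atoms C4, C3, C1 and C8 form a ring of four atoms at the saddle point.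

The forecaster reasoned that a saturated migrating carbon offers no orbital that could ease its shift over three carbons. It reasoned that the bonding given up at C3 would be only partly made good at C8, so the barrier should be very high. The forecaster thought that the reactant enjoys a push-pull stabilisation between the amino group on C8 and the carbonyl group, and that the product would give this up. The forecaster concluded that the product should therefore lie above the reactant, and that the transition state should be late. For the geometry it expected both partial bonds to be long and close to each other in length, with C4-C3 expected to be the longer of the two.

Now the calculation, geometry before energy. The saddle point shows lengths of 2.18 Å for C4-C8 and 2.12 Å for C4-C3 at the transition state. The forecast that C4-C3 would be the longer of the two does not hold. For what follows, by bond order is meant the Wiberg bond order in the IAO basis, by charge the IAO charge, at B3LYP-D3(BJ)/def2-SVP on the data set's geometries. The migrating carbon is held by C4-C8 with a bond order of 0.39 at the transition state and C4-C3 with a bond order of 0.36. The other two bonds of the ring appear as C3-C1 with a bond order of 1.47 and C1-C8 with a bond order of 1.09. On how far each of the two bonds to C4 has come: C4-C8 has made 39% of its change in bond order, and C4-C3 has made 64% of its change in bond order. As an average, the two forming and breaking bonds have made 51% of their change in bond order on average.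

For the energies, the level is B3LYP-D3/TZVP in the gas phase and the energies are given in electronic energy, unless something else is named; a barrier is counted from the reactant as the data set optimised it on its own. The energies are the RGD1 data set's own, at B3LYP-D3/TZVP; the set assigned the saddle point to this reaction with a trained classifier and reports no path followed from it at a DFT level; bond orders and charges are ours, at B3LYP-D3(BJ)/def2-SVP on the data set's geometries. The calculation gives a 72.4 kcal/mol barrier in electronic energy at B3LYP-D3/TZVP in the gas phase (above the reactant as the data set optimised it on its own). Between the two sides it gives a reaction energy of 22.1 kcal/mol in electronic energy at B3LYP-D3/TZVP in the gas phase (between the molecules of the two sides, each as the data set optimised it on its own). For the way back it gives a 50.3 kcal/mol reverse barrier in electronic energy at B3LYP-D3/TZVP in the gas phase (above the product as the data set optimised it on its own).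

The verdicts, item by item. On the height: the blind forecast of 62.0 kcal/mol for the barrier in electronic energy at B3LYP-D3/TZVP in the gas phase (above the reactant as the data set optimised it on its own) came out 10.4 kcal/mol too low. On the forming bond: the blind forecast of 2.15 Å for C4-C8 at the transition state came out 0.03 Å too short, which counts as a hit. On the breaking bond: the forecast of 2.25 Å for C4-C3 came out 0.13 Å too long, which counts as a hit. On the position of the saddle point: the blind forecast that the transition state would be late does not hold: this is a central transition state.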